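`COC(OC)[C:3]1=[CH:1][S:4][C@H:2]1C>>COC(OC)/[C:3]([CH:1]=[S:4])=[CH:2]\C`

`COc1ccc([C:3]2=[CH:1][S:4][C@@H:2]2C)cc1>>COc1ccc(/[C:3]([CH:1]=[S:4])=[CH:2]\C)cc1`

The pair shown is made of two reactions of a single class: each time, from left to right as drawn, a four-electron ring opening of a 2H-thiete.

The two structures differ at one place: the group on C3. In the dimethoxymethyl member that group is a carbon bearing one hydrogen and two methoxy groups; in the 4-methoxyphenyl member it is a benzene ring, joined to C3 by one ring carbon and carrying a methoxy group on the ring carbon opposite. On the left-hand side of each reaction stands a four-membered ring of three carbons and one sulfur, with one carbon-carbon double bond in it. Going round that ring, C1 is bonded to C3, C3 to C2, C2 to S4 and S4 back to C1. On the right-hand side stands an open chain running S4, C1, C3, C2, with a methyl group on C2 at its end. The same bonds change in both reactions. S4-C2 breaks, and the ring is gone with it. S4-C1 rises to a double bond. C3-C2 rises to a double bond. C1-C3 drops to a single bond. The changed group stands on C3 on both sides of each reaction, and C3 is itself an atom whose bonds change. C1 and C2 are the neighbours of C3 on both sides; S4 is one atom further off.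

Only the level changes; the reaction energies stay electronic and in the gas phase; reactants and products keep the structures optimised at B3LYP-D3(BJ)/def2-SVP, at whichever level their energy is computed; one definition serves both members: right-hand side less left-hand side, taken between the reactant and the product, each at its lowest located minimum; a difference of 1.0 kcal/mol or less is too close to call; above that, the lower reaction energy is the more negative or less positive one.

The reaction energies at B3LYP/def2-SVP are -7.9 kcal/mol (the dimethoxymethyl member) and -3.6 kcal/mol (the 4-methoxyphenyl member); the dimethoxymethyl member's reaction energy is the lower of the two, by 4.3 kcal/mol.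

At B3LYP-D3(BJ)/def2-SVP the reaction energy of the dimethoxymethyl member is -7.7 kcal/mol and that of the 4-methoxyphenyl member -4.3 kcal/mol: the dimethoxymethyl member is lower in reaction energy by 3.4 kcal/mol.

The difference, the 4-methoxyphenyl member's reaction energy less the dimethoxymethyl member's, is what a formal exchange would cost or give: the 4-methoxyphenyl member's reaction forwards together with the dimethoxymethyl member's backwards.

As the level changes, the dimethoxymethyl member's reaction energy shifts by +0.2 kcal/mol, the 4-methoxyphenyl member's by -0.7 kcal/mol; the difference was +4.3 kcal/mol and becomes +3.4 kcal/mol: a change of 0.9 kcal/mol.

For this class the count runs over 120 pairs, which draw on 97 reactions: the median shift of a reaction energy is 0.8 kcal/mol in size, the median change of a difference 0.4 kcal/mol; eight in ten differences change by 0.7 kcal/mol or less; of 81 pairs with a lower member at B3LYP/def2-SVP, that member is still the lower at B3LYP-D3(BJ)/def2-SVP in 79, the other one in none, and the call is too close in 2; this pair was itself counted for the class.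

In the case of one more pair from this class, take the difference at B3LYP-D3(BJ)/def2-SVP to be its value at B3LYP/def2-SVP: within 0.7 kcal/mol of that value eight times out of ten; the lower member stays the lower in 79 of 81 pairs that can be ranked; for a single reaction energy the median shift is 0.8 kcal/mol: at least twice a difference's 0.4 kcal/mol; the counts compare one setting with the other and give no verdict on either level.

This pair's own difference changes by 0.9 kcal/mol between the two settings, outside the rule's 0.7 kcal/mol; at B3LYP/def2-SVP as at B3LYP-D3(BJ)/def2-SVP, the lower reaction energy belongs to the dimethoxymethyl member.

How often such an estimate holds was counted on some computed cases of the class; for further cases it may hold less often.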